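Which bonds change in `O=C(c1cccc([C:5]#[N+:7][S-:2])c1)C(F)(F)F.Cl[C:9]#[CH:4]>>O=C(c1cccc(-[c:5]2[n:7][s:2][c:9](Cl)[cH:4]2)c1)C(F)(F)F`, what sits at the reacting atoms, and what does the calculation give for the barrier of this step and of a next step of its class?

The bonds to be made are C5-C4 and S2-C9, and the drawn triple bonds C5-N7 and C4-C9 remain as ring bonds of the product. As drawn, from left to right, this step is a 1,3-dipolar cycloaddition of a nitrile sulfide to an alkyne.

One reactant, `O=C(c1cccc([C:5]#[N+:7][S-:2])c1)C(F)(F)F`, is a benzene ring with two groups in a meta relation: a trifluoroacetyl group and a chain of three atoms, C5, N7 and S2. C5 is bonded to the benzene ring and joined by a triple bond to N7. N7 carries the formal positive charge and a single bond to S2, and S2 carries the formal negative charge and has no further substituent. The two ends of the chain are therefore C5 and S2. The other reactant, `[CH:4]#[C:9]Cl`, is an alkyne of two carbon atoms: C9 bears the chlorine and C4 bears the hydrogen. As drawn, C5 is joined to the hydrogen-bearing carbon C4, and S2 to the chlorine-bearing carbon C9. The ketone carbon and its trifluoromethyl group stand apart from these atoms and appear unchanged on the right-hand side. No bond breaks in this step.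

The product, `O=C(c1cccc(-[c:5]2[cH:4][c:9](Cl)[s:2][n:7]2)c1)C(F)(F)F`, has a new five-membered ring holding one nitrogen, one sulfur and three carbons. In it C5 bears the benzene ring, C9 the chlorine and C4 the hydrogen, and S2 links N7 to C9.

Both barriers are electronic energies in the gas phase, counted from the separated molecules, on geometries from B3LYP-D3(BJ)/def2-SVP. This step's barrier is 14.7 kcal/mol at B3LYP/def2-SVP and 7.8 kcal/mol at B3LYP-D3(BJ)/def2-SVP: it moves by -6.9 kcal/mol. That move has a median of -8.1 kcal/mol in its class (298 steps computed alike) and runs from -10.0 kcal/mol to -6.1 kcal/mol in eight of ten: this step lies inside that span. A next step of this class computed alike: its barrier at B3LYP/def2-SVP plus the class's median, give or take 2.0 kcal/mol, is what to expect at B3LYP-D3(BJ)/def2-SVP: it held in eight of ten or more of these steps. This step's own sum, 6.6 kcal/mol, misses its barrier at B3LYP-D3(BJ)/def2-SVP by 1.2 kcal/mol: within the allowance.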